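What does the step `C[Si:6](C)(C)[C:4](c1ccoc1)=[O:3]>>C[Si:6](C)(C)[O:3][C:4]c1ccoc1` change at its reacting atoms, bond by bond, as drawn?

A trimethylsilyl group, with Si6 at its centre, and a furan ring both sit on the carbonyl carbon C4, and O3 is the oxygen doubly bonded to that carbon. As drawn, from left to right, this step is a 1,2-shift of silicon from carbon to oxygen in an acylsilane.

The furan ring is joined to C4 through a ring carbon that has no bond to the ring oxygen. The molecule on the left is a neutral carbonyl compound in which silicon stands directly on the carbonyl carbon. The molecule on the right is an isomer of it, with the same atoms joined differently, and it is a carbene. On the product side the new bond is Si6-O3, and O3 now has two neighbours where it had one. Si6-C4 breaks, and it is the one bond between these two atoms. One bond forms and one breaks, at two atoms bonded to each other on both sides of the step. C4-O3, drawn double in the reactant, drops to a single bond. C4 has three neighbours on the left. On the right it has two, carries no hydrogen, and shows only two bonds, which leaves it two valences short of four.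

In this class one molecule becomes another; energies, geometries and harmonic frequencies alike come from B3LYP-D3(BJ)/def2-SVP, gas phase; each reaction energy is the difference between the reactant and the product, each at its lowest located minimum: what the product side has, less what the reactant side has. A correction of -0.8 kcal/mol leads from this step's reaction energy of 28.7 kcal/mol in electronic energy to 27.9 kcal/mol with zero-point energy. Zero-point energy is what vibrations hold even at absolute zero; the number of molecules stays the same, so no free motion is traded for vibration: the correction comes from vibrations that have grown stiffer or softer. Class aside, over 14,077 computed steps in which one molecule becomes another, none larger than 26 non-hydrogen atoms, 0.0 kcal/mol is the median correction, and from -0.9 kcal/mol to +1.8 kcal/mol lie four in five; for any such step of a class not counted here the electronic reaction energy stands as the estimate; margin 1.8 kcal/mol. Within the class, over 105 counted steps, the correction has its median at -0.7 kcal/mol; -0.9 kcal/mol to -0.3 kcal/mol holds four of five; this step's own correction lies inside that range. The class's rule gives a further step's reaction energy with zero-point energy as its electronic reaction energy less 0.7 kcal/mol, give or take 0.4 kcal/mol, as far as that range reaches from the median; the two margins come from how far the corrections scatter; the error of the level itself is in neither. This step by the coarser rule: 28.7 kcal/mol unchanged, against 27.9 kcal/mol from the calculation, a gap of 0.8 kcal/mol, inside that rule's margin of 1.8 kcal/mol. The class's rule on this step: 28.7 kcal/mol less 0.7 kcal/mol gives 28.0 kcal/mol, 0.1 kcal/mol from the computed 27.9 kcal/mol, inside the class's margin of 0.4 kcal/mol; here the class's rule comes nearer.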